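Exam question: trace the step `CC(=O)[N-:2]/[N+:1](C)=[N:7]/C.c1csc([C:4]#[CH:3])c1>>CC(=O)[N:2]1[N:1](C)[N:7](C)[CH:3]=[C:4]1c1cccs1` along its path, naming the bonds that change, the place of the transition state and the height of its barrier.

Two bonds have to be made, N7-C3 and N2-C4, and no pair of atoms bonded on the left is parted on the right. N7-N1 drops to a single bond. C3-C4 is drawn as a triple bond on the left and as a double bond on the right. On the left, the three nitrogen atoms form a chain with N1 in the middle: N2 carries the acetyl group and a formal negative charge, N1 carries a methyl group and a formal positive charge, and N7 carries the other methyl group. In the alkyne, C3 carries the hydrogen and C4 carries the thiophene ring. N7 meets C3 and N2 meets C4, so a ring closes. The product holds a five-membered ring of three nitrogen atoms and two carbon atoms, and the two formal charges are gone. In that ring C3 stands between N7 and C4, and C4 stands between C3 and N2.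

As drawn, from left to right, this step is a 1,3-dipolar cycloaddition of an azimine to an alkyne.

Throughout, energies are given in electronic energy at B3LYP-D3(BJ)/def2-SVP in the gas phase, unless something else is named, and a barrier is counted from the complex of the two partners. For the bonds, the charges are IAO charges and the bond orders are of Wiberg's kind, in the IAO basis.

The atoms to look at are N7 and C3, then N2 and C4: 1% into the stretch of the path in which the bonds change, the electronic energy at B3LYP-D3(BJ)/def2-SVP in the gas phase stands at 7.4 kcal/mol above the complex of the two partners; N7-C3 is 2.48 Å long (bond order 0.08), N2-C4 is 2.74 Å long (0.04).

Where on the way to N7-C3 and N2-C4 does the transition state lie? The transition state comes at 32% of the stretch of the path in which the bonds change. How high is that transition state? The calculation finds a barrier in electronic energy above the complex of the two partners at B3LYP-D3(BJ)/def2-SVP in the gas phase that comes to 14.0 kcal/mol. Beside it stands a barrier in electronic energy above the complex of the two partners at ωB97M-V/def2-TZVP//B3LYP-D3(BJ)/def2-SVP in the gas phase that comes to 20.6 kcal/mol.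

Which of the two new bonds has come further at the transition state? N7-C3 is further along than N2-C4 at the transition state. Do N7-C3 and N2-C4 change together or one after the other? Along the path N7-C3 changes before N2-C4. Where does each of them reach the midpoint of its change? N7-C3 reaches half of its change at 39% of the stretch of the path in which the bonds change, and N2-C4 reaches half of its change at 68% of that stretch.

Now look again at N7-C3 and at N2-C4: 49% into the stretch of the path in which the bonds change, the electronic energy at B3LYP-D3(BJ)/def2-SVP in the gas phase stands at 7.3 kcal/mol above the complex of the two partners; N7-C3 is 1.64 Å long (bond order 0.82), N2-C4 is 2.36 Å long (0.30).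

The point at 49% of that stretch is not the path's end: its energy stands 56.7 kcal/mol above the minimum at the product end of the path. The step has a reaction energy of -49.4 kcal/mol in electronic energy between the minima at the two ends of the path at B3LYP-D3(BJ)/def2-SVP in the gas phase.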